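`COc1cccc(/[N:1]=[CH:6]/[O:4][c:9]2ccccc2)c1>>COc1cccc([N:1]([CH:6]=[O:4])[c:9]2ccccc2)c1`

`O=[N+]([O-])c1cccc(/[N:1]=[CH:6]/[O:4][c:9]2ccccc2)c1>>O=[N+]([O-])c1cccc([N:1]([CH:6]=[O:4])[c:9]2ccccc2)c1`

The two reactions shown share their class: either one, taken from left to right as drawn, is a Chapman rearrangement.

One change separates the two structures: the 3-methoxyphenyl member has a methoxy group where the 3-nitrophenyl member has a nitro group. Left-hand side, both members: one molecule, with N1 doubly bonded to C6. C6 carries one hydrogen and O4, and O4 carries an unsubstituted phenyl ring through its ring carbon C9. N1 carries the ring with the changed group. Right-hand side, both members: again one molecule, an isomer of the left-hand one. N1 now has three carbon neighbours, C6, C9 and a carbon of the substituted ring, and O4 is a carbonyl oxygen on C6, with no ring attached. C9-N1 forms and C9-O4 breaks. O4-C6 rises to a double bond and C6-N1 drops to a single bond.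

The changed group stands on the ring bound to N1, attached through oxygen in the 3-methoxyphenyl member and through nitrogen in the 3-nitrophenyl member. Its ring carbon is meta to the ring carbon bonded to N1, on the left-hand and right-hand sides alike. It sits on no atom whose bonds change and next to none: two ring carbons lie between its own ring carbon and N1.

Which member has the lower, that is the more negative, reaction energy is said only for differences above 1.0 kcal/mol; one definition serves both members: right-hand side less left-hand side, taken between the reactant and the product, each at its lowest located minimum; what is compared throughout is the electronic reaction energy at B3LYP-D3(BJ)/def2-SVP; reactants and products keep their gas-phase structures, and the solvent model is applied to these in a single-point calculation.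

The reaction energies in the gas phase are -18.2 kcal/mol (the 3-methoxyphenyl member) and -17.8 kcal/mol (the 3-nitrophenyl member), 0.4 kcal/mol from each other: no lower member is named.

For the reaction energy in a conductor-like polarizable continuum model of acetonitrile the calculation returns -19.8 kcal/mol for the 3-methoxyphenyl member and -18.5 kcal/mol for the 3-nitrophenyl member: the 3-methoxyphenyl member is lower in reaction energy by 1.3 kcal/mol.

On paper, the 3-nitrophenyl member's reaction forwards and the 3-methoxyphenyl member's backwards add up to an exchange, whose energy is the 3-nitrophenyl member's reaction energy less the 3-methoxyphenyl member's.

On going from the gas phase to the conductor-like model of acetonitrile the reaction energy of the 3-methoxyphenyl member shifts by -1.6 kcal/mol, the one of the 3-nitrophenyl member by -0.7 kcal/mol: the difference goes from +0.4 kcal/mol to +1.3 kcal/mol, a change of 0.9 kcal/mol.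

From 132 reactions of this class 178 pairs were formed and counted: a reaction energy shifts by 1.3 kcal/mol in the median, a difference by 0.3 kcal/mol (sizes only); eight in ten differences change by 0.9 kcal/mol at most; a lower member can be named in the gas phase in 67 pairs: in the conductor-like model of acetonitrile the same member is lower in 47, the other in 1, and the call is too close in 19; this pair is one of the pairs counted for the class.

If a pair is a new one of this class, the difference in the gas phase is kept as the estimate in the conductor-like model of acetonitrile, with 0.9 kcal/mol either way covering eight cases out of ten; in 47 of the 67 ranked pairs the lower member stays the same; one reaction energy alone shifts by 1.3 kcal/mol in the median, at least double the 0.3 kcal/mol of a difference; the counts compare one setting with the other and give no verdict on the continuum model.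

Held against that rule, this pair's difference changes by 0.9 kcal/mol, within the rule's 0.9 kcal/mol; in the gas phase no lower member can be named, while in the conductor-like model of acetonitrile the 3-methoxyphenyl member lies lower.

How often such an estimate holds was counted on some computed cases of the class; for further cases it may hold less often.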